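`C[C@@H:9]1[CH2:2][C:6](CC#N)=[N:3]1>>C/[CH:9]=[N:3]\[C:6](CC#N)=[CH2:2]`

`C[C@@H:9]1[CH2:2][C:6]([N+](=O)[O-])=[N:3]1>>C/[CH:9]=[N:3]\[C:6]([N+](=O)[O-])=[CH2:2]`

As drawn, from left to right, either reaction is a four-electron ring opening of a 1-azetine.

The one change between the two structures is the group on C6: the cyanomethyl member carries a cyanomethyl group there, the nitro member a nitro group bound through its nitrogen. Everything else in the two drawings is shared. Each reactant is a ring of four atoms, three carbons and one nitrogen. In both, C6 is double-bonded to N3, C2 is a methylene, and C9 bears a methyl group and a hydrogen. Bond changes, same for both: C2-C9 breaks and the ring opens there; no bond forms. C2-C6 rises to a double bond, N3-C9 rises to a double bond, and C6-N3 drops to a single bond. Keep in mind where the group sits: C6 is neither end of the breaking bond, but it is bonded directly to C2, one of those ends. Each product is an open chain: C9 with its methyl group, double-bonded to N3; N3 singly bonded to C6; C6 with the varied group, double-bonded to the terminal methylene C2.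

Which barrier is the lower is said only for gaps over 1.0 kcal/mol; both members' barriers are counted from the reactant at its lowest located minimum; each structure is the one optimised in the gas phase, with the solvent model added by a single-point calculation; the barriers are given in electronic energy, all of them at B3LYP-D3(BJ)/def2-SVP.

In the gas phase one finds a barrier of 38.5 kcal/mol for the cyanomethyl member and of 36.9 kcal/mol for the nitro member: the nitro member has the lower barrier, by 1.6 kcal/mol.

The barriers in a conductor-like polarizable continuum model of toluene are 38.7 kcal/mol for the cyanomethyl member and 36.7 kcal/mol for the nitro member; between the two lies a gap of 2.0 kcal/mol, the nitro member being the lower.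

The barriers move by +0.2 kcal/mol for the cyanomethyl member and by -0.2 kcal/mol for the nitro member between the gas phase and the conductor-like model of toluene; the gap between the two, counted as the nitro member's barrier less the cyanomethyl member's, changes from -1.6 kcal/mol to -2.0 kcal/mol, by 0.4 kcal/mol.

Over 399 counted pairs, made of 336 reactions of this class, a single barrier moves by a median of 0.2 kcal/mol, the gap of a pair by a median of 0.2 kcal/mol, signs left aside; eight of ten gaps stay within 0.5 kcal/mol; the order that is called in the gas phase, in 266 pairs, stands in the conductor-like model of toluene in 256, is turned round in none and is too close to call in 10; this pair is among those counted.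

Should a further pair of this class come up, the gap in the conductor-like model of toluene is estimated as the gap in the gas phase, plus or minus 0.5 kcal/mol in eight cases of ten; a single barrier moves no further here than a gap: 0.2 kcal/mol in the median against 0.2 kcal/mol; these numbers leave aside how near the continuum model comes to the truth.

Here the gap moves by 0.4 kcal/mol, which is within the allowance of 0.5 kcal/mol; the order of the two holds, with the nitro member the lower in the gas phase as in the conductor-like model of toluene.

How often such an estimate holds was counted on some computed cases of the class; for further cases it may hold less often.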